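What could the forecaster see, and what was hidden? It could see the two drawn structures, the list of bonds that change, and the method that was to be used. No energy, no length and no bond order lay before it.

The structures themselves say a good deal. The reactant `C[CH:5]1OC(N)(O)[C:7]1(O)[OH:2]` is a ring of four atoms, three carbons and one oxygen. C7 carries two hydroxyl groups, and one of them is O2 with its hydrogen H2. C5 is the ring carbon that bears the methyl group and is joined to the ring oxygen. In the product `C[CH2:5]OC(N)(O)[C:7](O)=[O:2]` the ring is open. C5-C7 breaks, O2-H2 breaks, and C5-H2 forms. C7-O2 rises to a double bond, so C7 ends as the carbon of a carboxylic acid group, and C5 ends as the methylene carbon of an ethyl ether.

How would somebody without a computer go on from here? The forecaster pictured all of this in a single event, with H2 crossing from O2 to C5 while the ring opens. The forecaster reasoned that the four reacting atoms would be forced into a tight arrangement with poor overlap for the moving hydrogen, and that this should keep the barrier high. It thought that the opening of the small ring and the neighbouring hydroxyl and amino groups would bring the cost down somewhat. The forecaster judged that a step releasing much energy should not have a late transition state, and that the tight ring would prevent a very early one. It therefore expected a central transition state, with H2 roughly midway, the old bond to oxygen stretched and the new bond to carbon still long.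

What has to be known first? Where the hydrogen stands at the saddle point. In the reactant, the optimised structure has an O2-H2 distance of 0.97 Å at the reactant end of the path. At the saddle point the reacting atoms form a ring of four atoms, and there the calculation finds an O2-H2 distance of 1.23 Å at the transition state. On this oxygen side, the forecast of 1.20 Å for O2-H2 is 0.03 Å shorter than the calculated value and counts as a hit.

What about the carbon that receives the hydrogen? The computed geometry shows a C5-H2 distance of 1.49 Å, against a C5-H2 distance of 1.10 Å at the product end of the path. The blind forecast of 1.45 Å for C5-H2 at the transition state is 0.04 Å shorter than the calculated value and counts as a hit.

And the ring bond that opens? It goes from a C5-C7 distance of 1.55 Å at the reactant end of the path to a C5-C7 distance of 2.02 Å at the transition state.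

Lengths alone do not tell how far each bond has changed, and a second measure is needed. For what comes next, bond orders are Wiberg bond orders in the IAO basis and charges are IAO charges, at B3LYP-D3(BJ)/def2-SVP. By that measure, C5-H2 stands at 27% of its change in bond order at the transition state. Then O2-H2 stands at 57% of its change in bond order, and C5-C7 stands at 59% of its change in bond order. Over the whole set, the three forming and breaking bonds have made 48% of their change in bond order on average. As to the place of the saddle point on the path, the blind forecast that the transition state would be central holds: this is a central transition state.

Which motion carries the system over the top? The saddle point has a single imaginary frequency of 2170i cm-1. Within that mode, of the stretching of the three forming and breaking bonds in the imaginary mode, C5-H2 makes up 56%, and of the stretching of the three forming and breaking bonds in the imaginary mode, O2-H2 makes up 43%.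

What remains is the height. A convention comes before the energies: the level is ωB97M-V/def2-TZVP//B3LYP-D3(BJ)/def2-SVP in the gas phase and the energies are given in electronic energy, unless something else is named; a barrier is counted from the minimum at the reactant end of the path. Between the ends of the path lies a reaction energy of -11.0 kcal/mol in electronic energy between the minima at the two ends of the path at ωB97M-V/def2-TZVP//B3LYP-D3(BJ)/def2-SVP in the gas phase. The climb to the saddle point comes out as a barrier of 73.4 kcal/mol in electronic energy above the minimum at the reactant end of the path at ωB97M-V/def2-TZVP//B3LYP-D3(BJ)/def2-SVP in the gas phase. Set against that number, the blind forecast of 47.0 kcal/mol for the barrier in electronic energy above the minimum at the reactant end of the path at ωB97M-V/def2-TZVP//B3LYP-D3(BJ)/def2-SVP in the gas phase lies 26.4 kcal/mol under the calculated value.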